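`COc1ccc([C:3]2=[C:9](C(F)(F)F)[CH2:1][C:5](=[O:2])[CH2:6]2)cc1`

Let's start with the ketone as we draw it on the board. It is a five-membered ring. The carbonyl carbon C5 carries O2 and has a methylene neighbour on each side, C1 and C6. Beyond those methylene carbons lies the ring double bond: C1 is joined to C9, which carries the trifluoromethyl group, and C6 is joined to C3, which carries the para-methoxyphenyl group. Neither group stands on C5, C1 or C6.

Written out in full, the step is `COc1ccc([C:3]2=[C:9](C(F)(F)F)[CH2:1][C:5](=[O:2])[CH2:6]2)cc1>>COc1ccc([C:3]([C:9](C(F)(F)F)=[CH2:1])=[CH2:6])cc1.[C-:5]#[O+:2]`. As drawn, from left to right, this step is a cheletropic loss of carbon monoxide from a cyclic ketone to a diene.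

Let us read the bonds off the two sides. C1-C5 breaks and C6-C5 breaks, and C5 leaves with O2 as carbon monoxide, with C5-O2 rising to a triple bond. In the chain of C1, C9, C3 and C6, C1-C9 rises to a double bond, C3-C6 rises to a double bond, and C9-C3 drops to a single bond.

Two things stay open for us. How high is the saddle point of this step above the ketone? And how far does that number depend on the level of theory we use?

The saddle point and the minima on both sides were optimised at B3LYP-D3(BJ)/def2-SVP, and every other level we use is a single point on those structures. The level is B3LYP-D3(BJ)/def2-SVP in the gas phase and the energies are given in electronic energy, unless something else is named; a barrier is counted from the reactant at its lowest located minimum.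

We take the shifts ahead of the heights, with the levels in a column on the board. In electronic energy in the gas phase, the change from B3LYP-D3(BJ)/def2-SVP to B3LYP/6-31G(d)//B3LYP-D3(BJ)/def2-SVP moves the barrier, counted from the reactant at its lowest located minimum, by 0.0 kcal/mol, which counts as about the same. Next in the column, in electronic energy in the gas phase, the change from B3LYP-D3(BJ)/def2-SVP to PBE0-D3(BJ)/def2-SVP//B3LYP-D3(BJ)/def2-SVP raises the barrier, counted from the reactant at its lowest located minimum, by 7.1 kcal/mol.

Now for the heights themselves. What do we write beside each name in the column? Keeping the structures of the saddle point and of the minima on both sides as B3LYP-D3(BJ)/def2-SVP gave them, the barrier in electronic energy above the reactant at its lowest located minimum in the gas phase is 56.3 kcal/mol at B3LYP-D3(BJ)/def2-SVP, 56.4 kcal/mol at B3LYP/6-31G(d) and 63.4 kcal/mol at PBE0-D3(BJ)/def2-SVP.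

One more question remains: how much energy lies between the two ends of the step, with the ketone on one side and the diene and carbon monoxide on the other? The calculation arrives at a reaction energy in electronic energy between the separate, relaxed molecules of the two sides at B3LYP-D3(BJ)/def2-SVP in the gas phase that comes to 33.0 kcal/mol. Beside it we write a reaction energy in electronic energy between the separate, relaxed molecules of the two sides at B3LYP/6-31G(d)//B3LYP-D3(BJ)/def2-SVP in the gas phase that comes to 29.5 kcal/mol. The third entry on the board is a reaction energy in electronic energy between the separate, relaxed molecules of the two sides at PBE0-D3(BJ)/def2-SVP//B3LYP-D3(BJ)/def2-SVP in the gas phase that comes to 43.1 kcal/mol. Outside that comparison, ωB97M-V/def2-TZVP, which benchmarks usually find more accurate, gives this step a reaction energy of +26.4 kcal/mol on the same geometries. ωB97M-V/def2-TZVP also gives this step a barrier of 57.4 kcal/mol, though it may overshoot there.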